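`COc1ccc([S@@:1](=O)[O:9][CH2:8][C:4]#[C:7]C)cc1`

Five atoms make up the ring in which the bonds change: S1, O9, C8, C4 and C7. The step as drawn is `COc1ccc([S@@:1](=O)[O:9][CH2:8][C:4]#[C:7]C)cc1>>COc1ccc([S:1](=O)([C:7](C)=[C:4]=[CH2:8])=[O:9])cc1`.

As drawn, from left to right, this step is a [2,3] rearrangement of a propargyl sulfinate to an allenyl sulfone.

What do the two sides hold? On the left, S1 carries the benzene ring with its methoxy group, one doubly bonded oxygen, and O9. From O9 the chain runs through the methylene carbon C8 to C4, and C4 is triple-bonded to C7, which bears a methyl group. On the right, S1 carries the same benzene ring, two doubly bonded oxygens, and C7. The methylene end C8 now stands at the far end of a chain of two double bonds.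

Which bonds have to change to get there? C7-S1 forms, closing the path from sulfur to the far alkyne carbon, and C8-O9 breaks. O9-S1 rises to a double bond. C4-C8 also rises to a double bond. C7-C4, triple on the left, is a double bond on the right.

How high is the saddle point on the way from one side to the other? As a convention, unless the sentence names something else, read every energy as electronic energy at ωB97M-V/def2-TZVP on geometries from B3LYP-D3(BJ)/def2-SVP in the gas phase and every barrier as measured from the reactant at its lowest located minimum. For this ring of five atoms, the calculation finds a 27.6 kcal/mol barrier at ωB97M-V/def2-TZVP//B3LYP-D3(BJ)/def2-SVP in the gas phase, in electronic energy, above the reactant at its lowest located minimum.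

Is that height the same number at every level, with the structures held the same? Level after level on the same structures (the saddle point and the minima on both sides, from B3LYP-D3(BJ)/def2-SVP), the barrier in electronic energy above the reactant at its lowest located minimum in the gas phase reads 32.8 kcal/mol at B3LYP-D3(BJ)/def2-SVP, 26.5 kcal/mol at B3LYP-D3(BJ)/def2-TZVP, 22.0 kcal/mol at PBE0-D3(BJ)/def2-TZVP, 27.3 kcal/mol at ωB97X-D/def2-TZVP and 27.6 kcal/mol at ωB97M-V/def2-TZVP.

How far does each of the other levels stand from the one that produced the geometries? With B3LYP-D3(BJ)/def2-SVP as the reference, B3LYP-D3(BJ)/def2-TZVP//B3LYP-D3(BJ)/def2-SVP gives a barrier, counted from the reactant at its lowest located minimum, that is 6.3 kcal/mol lower, in electronic energy in the gas phase. Next, with B3LYP-D3(BJ)/def2-SVP as the reference, ωB97X-D/def2-TZVP//B3LYP-D3(BJ)/def2-SVP gives a barrier, counted from the reactant at its lowest located minimum, that is 5.5 kcal/mol lower, in electronic energy in the gas phase. Then, with B3LYP-D3(BJ)/def2-SVP as the reference, PBE0-D3(BJ)/def2-TZVP//B3LYP-D3(BJ)/def2-SVP gives a barrier, counted from the reactant at its lowest located minimum, that is 10.8 kcal/mol lower, in electronic energy in the gas phase.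

Where does the step lead, once the allene end of the chain and the second sulfur-oxygen double bond are in place?

The step has a -13.1 kcal/mol reaction energy at ωB97M-V/def2-TZVP//B3LYP-D3(BJ)/def2-SVP in the gas phase, in electronic energy, between the minima at the two ends of the path.

The geometry's own level gives a -1.0 kcal/mol reaction energy at B3LYP-D3(BJ)/def2-SVP in the gas phase, in electronic energy, between the minima at the two ends of the path.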